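What can be read off the drawings before anything is calculated? The two reactants are `[O:1]=[C:9]1[CH2:8][C:7](Cl)=[C:3](c2ccncc2)[CH2:6]1` and `CC(C)(C)[C:3]1=[C:7](Cl)[CH2:8][C:9](=[O:1])[CH2:6]1`. Each is a ring of five atoms with a carbonyl group and one ring double bond. In both, the carbonyl carbon C9 carries O1 and is bonded to the two methylene carbons C6 and C8. C7 bears the chlorine. C3 bears the group that varies: 4-pyridyl in one member, tert-butyl in the other. The step, drawn for the 4-pyridyl member, is `Cl[C:7]1=[C:3](c2ccncc2)[CH2:6][C:9](=[O:1])[CH2:8]1>>[O+:1]#[C-:9].Cl[C:7](=[CH2:8])[C:3](c1ccncc1)=[CH2:6]`. Here C8-C9 and C6-C9 break, and C9 leaves with O1 as carbon monoxide. C8-C7 and C3-C6 each rise to a double bond, C9-O1 rises to a triple bond, and C7-C3 drops to a single bond. The varied group thus stands on an atom of the diene that stays behind, next to C6, which loses its bond to C9.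

What should one group on C3 do to a barrier, then? The forecaster pictured a saddle point with diene character already spread over C6, C3, C7 and C8. It reasoned that the 4-pyridyl ring could conjugate with that developing diene and lend it stabilization. The forecaster judged that a tert-butyl group would offer no such conjugation. It reasoned that a group one atom removed from the breaking bonds would leave the two barriers close. It concluded that the 4-pyridyl member would have the lower barrier.

Barriers are counted from the minimum at the reactant end of the path; unless something else is named they are given in electronic energy, in the gas phase, at ωB97M-V/def2-TZVP//B3LYP-D3(BJ)/def2-SVP. The blind forecast that the 4-pyridyl member would have the lower barrier holds: the barrier in electronic energy above the minimum at the reactant end of the path at ωB97M-V/def2-TZVP//B3LYP-D3(BJ)/def2-SVP in the gas phase for the tert-butyl member, 59.8 kcal/mol, is higher than that for the 4-pyridyl member, 56.9 kcal/mol. On the size of the gap, the blind forecast of 1.5 kcal/mol for the gap by which the 4-pyridyl member would lie below the other, both barriers taken in electronic energy above the minimum at the reactant end of the path at ωB97M-V/def2-TZVP//B3LYP-D3(BJ)/def2-SVP in the gas phase, came out 1.4 kcal/mol too small, which counts as a hit. With the group on C3 exchanged, the barrier in electronic energy above the minimum at the reactant end of the path at ωB97M-V/def2-TZVP//B3LYP-D3(BJ)/def2-SVP in the gas phase of the tert-butyl member lies 2.9 kcal/mol above that of the 4-pyridyl member.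

What has to be known next is what happens to the bonds at each saddle point. By bond order is meant the Wiberg bond order in the IAO basis, by charge the IAO charge, at B3LYP-D3(BJ)/def2-SVP. C6-C9 is the breaking bond that starts next to the varied group, with C8-C9 on the chlorine side. Is either of them further along in the 4-pyridyl member? At the transition state of the 4-pyridyl member, C8-C9 and C6-C9 are about equally far along. And with tert-butyl on C3? C8-C9 and C6-C9 are about equally far along at the transition state of the tert-butyl member.

Where does each saddle point stand between the two ends of the path? The transition state is central in both members. Do the extent of bond change, the charges on C6, C8 and C9, or the evenness of the change set the members apart? The two members are about the same in the mean share of their change in bond order that the two breaking bonds have made, the charge on C8, the charge on C6, the charge on C9 and the synchronicity, all at the transition state.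

And where does the step end, once carbon monoxide is gone? The reaction energy in electronic energy between the minima at the two ends of the path at ωB97M-V/def2-TZVP//B3LYP-D3(BJ)/def2-SVP in the gas phase for the 4-pyridyl member, 24.6 kcal/mol, is lower than that for the tert-butyl member, 25.8 kcal/mol.

How much of the effect hangs on the level? The calculation also holds a 56.2 kcal/mol barrier in electronic energy above the minimum at the reactant end of the path at B3LYP-D3(BJ)/def2-SVP in the gas phase for the 4-pyridyl member. Beside it stands a 57.5 kcal/mol barrier in electronic energy above the minimum at the reactant end of the path at B3LYP-D3(BJ)/def2-SVP in the gas phase for the tert-butyl member.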